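`c1ccc(O[C@@H:4]([CH:7]=[CH2:1])[O:5][C:2]#[N:9])cc1`

Six atoms carry every change in this step: C1, C7, C4, O5, C2 and N9, and at the saddle point these reacting atoms form a ring of six. The reactant `c1ccc(O[C@@H:4]([CH:7]=[CH2:1])[O:5][C:2]#[N:9])cc1` holds them as a chain. C4 bears the phenoxy group, the vinyl group C7 and C1, and the cyanate oxygen O5, which is joined through C2 to the terminal nitrogen N9.

What must happen to reach `c1ccc(O/[CH:4]=[CH:7]\[CH2:1][N:9]=[C:2]=[O:5])cc1`? N9-C1 forms and O5-C4 breaks. Inside the chain, C4-C7 rises to a double bond while C7-C1 drops to a single bond. C2-O5 rises to a double bond, and N9-C2 drops to a double bond. The cyanate ends as an isocyanate on the methylene carbon C1, and C4 keeps its phenoxy group as one end of the new alkene.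

On what footing do the energies stand? The saddle point and the minima on both sides of it were optimised at B3LYP-D3(BJ)/def2-SVP, and every other level named below is a single point on those structures. As for the convention, unless something else is named, an energy here is an electronic energy at B3LYP-D3(BJ)/def2-SVP in the gas phase, and a barrier is counted from the reactant at its lowest located minimum.

How high is the saddle point, and how does the number differ between these levels? For this one rearrangement, on the geometries optimised at B3LYP-D3(BJ)/def2-SVP, the saddle point's and those of the minima on both sides, the barrier in electronic energy above the reactant at its lowest located minimum in the gas phase comes to 9.9 kcal/mol at B3LYP-D3(BJ)/def2-SVP, 11.4 kcal/mol at B3LYP/def2-SVP and 13.3 kcal/mol at PBE0-D3(BJ)/def2-SVP.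

What does the step give back once the isocyanate is made? At the geometry's own level the calculation finds a reaction energy of -28.9 kcal/mol in electronic energy between the separate, relaxed molecules of the two sides at B3LYP-D3(BJ)/def2-SVP in the gas phase. The next level yields a reaction energy of -30.2 kcal/mol in electronic energy between the separate, relaxed molecules of the two sides at B3LYP/def2-SVP//B3LYP-D3(BJ)/def2-SVP in the gas phase. The third level comes to a reaction energy of -31.3 kcal/mol in electronic energy between the separate, relaxed molecules of the two sides at PBE0-D3(BJ)/def2-SVP//B3LYP-D3(BJ)/def2-SVP in the gas phase.

What remains is the distance of each single-point barrier from that of the geometry's own level, taken in the same order of levels. For the first of them, in electronic energy in the gas phase, the change from B3LYP-D3(BJ)/def2-SVP to B3LYP/def2-SVP//B3LYP-D3(BJ)/def2-SVP raises the barrier, counted from the reactant at its lowest located minimum, by 1.6 kcal/mol. For the other, in electronic energy in the gas phase, the change from B3LYP-D3(BJ)/def2-SVP to PBE0-D3(BJ)/def2-SVP//B3LYP-D3(BJ)/def2-SVP raises the barrier, counted from the reactant at its lowest located minimum, by 3.5 kcal/mol.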